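The ring of atoms in which the bonds change belongs to the step `N#Cc1cccc([N:6]=[N+:5]=[N-:9])c1.CN(C)[CH:8]=[CH2:2]>>CN(C)[C@@H:8]1[N:9]=[N:5][N:6](c2cccc(C#N)c2)[CH2:2]1`. At the saddle point the reacting atoms N6, N5, N9, C8 and C2 form a ring of five atoms. As drawn, from left to right, this step is a 1,3-dipolar cycloaddition of an azide to an alkene.

The drawn structures say which atoms are involved. N6 carries the aryl ring with its cyano group, C8 carries the dimethylamino group, and C2 is the methylene end of the alkene. Two bonds form: N6-C2 and N9-C8. N6-N5 drops to a single bond, and C2-C8 drops to a single bond. N5-N9 is drawn double on both sides. The azide has a formal plus charge on N5 and a formal minus charge on N9, and the product as drawn has neither.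

The saddle point and the minima on both sides were optimised at B3LYP-D3(BJ)/def2-SVP, and every other level discussed here is a single point on those geometries. Two questions are open for this one saddle point. By how much does each change of level shift the barrier? And what barrier does each level then give? The setting, unless another is named: electronic energy, B3LYP-D3(BJ)/def2-SVP, the gas phase, with a barrier measured from the separated molecules.

The shifts come before the barriers, beginning with the dispersion term: at B3LYP-D3(BJ)/def2-SVP, in electronic energy, the D3(BJ) dispersion term lowers the barrier, counted from the separated molecules, by 7.2 kcal/mol. Turning to a level that keeps the basis set of the geometry's own level and has another functional, in electronic energy in the gas phase, the change from B3LYP-D3(BJ)/def2-SVP to ωB97X-D/def2-SVP//B3LYP-D3(BJ)/def2-SVP raises the barrier, counted from the separated molecules, by 5.0 kcal/mol. With that same functional and a second basis set, in electronic energy in the gas phase, the change from B3LYP-D3(BJ)/def2-SVP to ωB97X-D/6-311+G(d,p)//B3LYP-D3(BJ)/def2-SVP raises the barrier, counted from the separated molecules, by 5.5 kcal/mol. The series of shifts ends with a further functional and a third basis set, where in electronic energy in the gas phase, the change from B3LYP-D3(BJ)/def2-SVP to M06-2X/def2-TZVP//B3LYP-D3(BJ)/def2-SVP raises the barrier, counted from the separated molecules, by 9.8 kcal/mol.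

How high, then, is the saddle point at each level? The series opens with a barrier of 15.5 kcal/mol above the separated molecules, in electronic energy at B3LYP-D3(BJ)/def2-SVP in the gas phase. With the dispersion term left out, the same structures give a barrier of 22.7 kcal/mol above the separated molecules, in electronic energy at B3LYP/def2-SVP//B3LYP-D3(BJ)/def2-SVP in the gas phase. Next comes a barrier of 20.5 kcal/mol above the separated molecules, in electronic energy at ωB97X-D/def2-SVP//B3LYP-D3(BJ)/def2-SVP in the gas phase. The second basis set brings a barrier of 21.0 kcal/mol above the separated molecules, in electronic energy at ωB97X-D/6-311+G(d,p)//B3LYP-D3(BJ)/def2-SVP in the gas phase. The series closes with a barrier of 25.3 kcal/mol above the separated molecules, in electronic energy at M06-2X/def2-TZVP//B3LYP-D3(BJ)/def2-SVP in the gas phase.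

What separates the two sides of the step, the relaxed reactants and the relaxed product? In the same order of levels, the calculation starts from a reaction energy of -25.5 kcal/mol between the separate, relaxed molecules of the two sides, in electronic energy at B3LYP-D3(BJ)/def2-SVP in the gas phase. With the dispersion term left out, the figure is a reaction energy of -18.4 kcal/mol between the separate, relaxed molecules of the two sides, in electronic energy at B3LYP/def2-SVP//B3LYP-D3(BJ)/def2-SVP in the gas phase. Next comes a reaction energy of -32.6 kcal/mol between the separate, relaxed molecules of the two sides, in electronic energy at ωB97X-D/def2-SVP//B3LYP-D3(BJ)/def2-SVP in the gas phase. The second basis set brings a reaction energy of -29.9 kcal/mol between the separate, relaxed molecules of the two sides, in electronic energy at ωB97X-D/6-311+G(d,p)//B3LYP-D3(BJ)/def2-SVP in the gas phase. The series closes with a reaction energy of -26.0 kcal/mol between the separate, relaxed molecules of the two sides, in electronic energy at M06-2X/def2-TZVP//B3LYP-D3(BJ)/def2-SVP in the gas phase.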